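I read the two dienes as drawn: `CO[C:7]([C:8](C)=[CH2:3])=[CH2:1]` with the methoxy group on C7, and `COC(=O)[C:7]([C:8](C)=[CH2:3])=[CH2:1]` with the methoxycarbonyl group on C7. Both carry a methyl group on C8. The partner is the same aldehyde, `FC(F)C[CH:9]=[O:2]`. C7 is bonded to C1, and C1 is a reacting atom. So the varied group sits next to an atom that gains a bond.

I write out the methoxy member: `CO[C:7]([C:8](C)=[CH2:3])=[CH2:1].FC(F)C[CH:9]=[O:2]>>CO[C:7]1=[C:8](C)[CH2:3][C@@H:9](CC(F)F)[O:2][CH2:1]1`. Two bonds form, C3-C9 and C1-O2. C8-C7 rises to a double bond. C3-C8 and C7-C1 drop to single bonds, and so does C9-O2. The product has a ring of six atoms. That is the bookkeeping settled.

Now I bring in a blind forecast made from these structures. The forecaster reasoned that the difluoromethyl group would make the aldehyde electron-poor. It reasoned that such an aldehyde would pair best with an electron-rich diene. The forecaster thought that the methoxy group would enrich the diene and that the methoxycarbonyl group would deplete it. The forecaster judged that the regiochemistry would be awkward for the methoxy member, with C3 attacking C9 and C1 going to the oxygen. The forecaster expected the methoxy diene to have the lower barrier, with that mismatch trimming the gap.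

The convention comes here: unless the sentence names something else, read every energy as electronic energy at ωB97M-V/def2-TZVP on geometries from B3LYP-D3(BJ)/def2-SVP in the gas phase and every barrier as measured from the separated molecules. The blind forecast that the methoxy member would have the lower barrier does not hold: the barrier in electronic energy above the separated molecules at ωB97M-V/def2-TZVP//B3LYP-D3(BJ)/def2-SVP in the gas phase for the methoxycarbonyl member, 18.3 kcal/mol, is lower than that for the methoxy member, 25.9 kcal/mol. Now the size of the gap. The blind forecast of 3.0 kcal/mol for the gap by which the methoxy member would lie below the other, both barriers taken in electronic energy above the separated molecules at ωB97M-V/def2-TZVP//B3LYP-D3(BJ)/def2-SVP in the gas phase, came out 10.6 kcal/mol too large. From one member to the other, the barrier in electronic energy above the separated molecules at ωB97M-V/def2-TZVP//B3LYP-D3(BJ)/def2-SVP in the gas phase of the methoxycarbonyl member lies 7.6 kcal/mol below that of the methoxy member.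

I go to the transition states, bond by bond. By bond order is meant the Wiberg bond order in the IAO basis, at B3LYP-D3(BJ)/def2-SVP. The bond closing at C1 stands next to the varied group. I take that one now. C1-O2 at the transition state of the methoxy member, 2.16 Å, is longer than that bond at the transition state of the methoxycarbonyl member, 2.03 Å. The share of its change in bond order that C1-O2 has made at the transition state of the methoxy member, 31%, and that at the transition state of the methoxycarbonyl member, 35%, are about the same.

I move to the other end of the diene. C3-C9 at the transition state of the methoxy member, 1.92 Å, is shorter than that bond at the transition state of the methoxycarbonyl member, 2.10 Å. The share of its change in bond order that C3-C9 has made at the transition state of the methoxy member, 54%, is larger than that at the transition state of the methoxycarbonyl member, 43%. C3-C9 is further along than C1-O2 at the transition state of the methoxy member.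

Where does each transition state sit on its path? The transition state of the methoxy member is central, and the transition state of the methoxycarbonyl member is early.

Where does each step end? The reaction energy in electronic energy between the separate, relaxed molecules of the two sides at ωB97M-V/def2-TZVP//B3LYP-D3(BJ)/def2-SVP in the gas phase for the methoxycarbonyl member, -35.0 kcal/mol, is lower than that for the methoxy member, -26.2 kcal/mol.

Does the C3-C9 distance at the transition state go along with the barrier here?

In this pair the lower barrier in electronic energy above the separated molecules at ωB97M-V/def2-TZVP//B3LYP-D3(BJ)/def2-SVP in the gas phase goes with the longer C3-C9 distance at the transition state.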